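In `N[C:9](=O)[O:3]/[CH:1]=[CH:6]/O>>N[C:9](=O)[C@@H:6](O)[CH:1]=[O:3]` the bond to be made is C9-C6 and the bond to be broken is C9-O3. In this step, as in every member of its class, a carbon-carbon bond forms, a carbon-oxygen bond breaks, a carbon-oxygen single bond becomes a double bond and a carbon-carbon double bond becomes a single bond; the members are steps that start from one molecule, all from a public data set and recomputed here. For the class it counts which bonds change and which of them share an atom, nothing else in the molecule; no member has more than 10 non-hydrogen atoms. The reactant is a carbamate: C9 carries an amino group and a carbonyl oxygen, and its third neighbour is the ester oxygen O3. O3 joins C9 to C1, one end of the carbon-carbon double bond C1-C6. Besides O3, C1 bears one hydrogen. C6, the other end of the double bond, bears one hydrogen and a hydroxyl group, which makes that end an enol. The double bond is drawn trans, with O3 and the hydroxyl oxygen on opposite sides. In the reactant, C9 and C6 stand three bonds apart along the chain through O3 and C1. The carbamoyl carbon C9 exchanges its partner O3 for C6. At the saddle point, C9, O3, C1 and C6 form a ring of four atoms. In the product, C9-C6 is the new bond, C1-O3 rises to a double bond and C1-C6 drops to a single bond. C1 is now an aldehyde carbon with O3 as its carbonyl oxygen, C9 is the carbon of a primary amide, and C6 is a stereocentre bearing hydrogen, the hydroxyl group, C1 and C9. One level throughout, B3LYP-D3(BJ)/def2-SVP, geometries and harmonic frequencies included; 298.15 K, an ideal gas at 1 atm; in this class one molecule passes through the saddle point; each barrier is taken from the minimum at the reactant end of the path. Zero-point energy, thermal enthalpy and entropy all change on the way up; the first two changes, and minus the temperature times the third, make the electronic barrier a free energy of activation. This step has an electronic barrier of 66.2 kcal/mol; in free energy it stands at 67.1 kcal/mol: a correction of +0.9 kcal/mol. In the 79 steps counted for this class the median correction is -1.8 kcal/mol, four in five from -3.5 kcal/mol to -0.3 kcal/mol; this step's correction lies over that range. A margin of 1.7 kcal/mol around the electronic barrier less 1.8 kcal/mol took in at least four in five of these steps: keep it for a further step. The rule's answer for this step is 64.4 kcal/mol, the calculated barrier 67.1 kcal/mol; they part by 2.7 kcal/mol: outside the margin.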